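`COC(=O)[N-:7]/[N+:3](C)=[N:9]/C.FC(F)(F)[C:1]#[C:5]C(F)(F)F`

Start with what hangs on the reacting atoms. The chain of three nitrogens ends at N7, which carries an ester group, a methoxycarbonyl on nitrogen, and at N9, which carries a methyl group. The middle nitrogen, N3, carries a methyl group as well. The partner is an alkyne: its triple bond, C1-C5, has one trifluoromethyl group on C1 and one on C5, and nothing else on either carbon. The reaction as drawn is `COC(=O)[N-:7]/[N+:3](C)=[N:9]/C.FC(F)(F)[C:1]#[C:5]C(F)(F)F>>COC(=O)[N:7]1[N:3](C)[N:9](C)[C:1](C(F)(F)F)=[C:5]1C(F)(F)F`.

Now the bookkeeping. The chain is drawn with a minus charge on N7, a plus charge on N3 and a double bond from N3 to N9. The two ends of the chain are N7 and N9, and the alkyne brings two carbons, so three atoms and two atoms close up into a ring. Reading the product, N9-C1 forms and N7-C5 forms: two new bonds in this one step, one from each end of the chain. N9-N3 drops to a single bond, and C1-C5 drops to a double bond. N3-N7 is drawn as a single bond on both sides of the arrow.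

The product ring has five members: three nitrogens in a row and two carbons. As drawn, no atom in it carries a formal charge, so the plus and the minus of the chain are both gone. Every substituent stays on its atom: the ester group on N7, the methyl groups on N3 and N9, the trifluoromethyl groups on C1 and C5. The alkyne is the same at both ends, so there is one ring product to draw, whichever carbon meets N9. At the saddle point the reacting atoms form a ring of five atoms, the same N7, N3, N9, C1 and C5.

Energies are electronic, at B3LYP-D3(BJ)/def2-SVP; the barrier is counted from the complex of the two partners; each number in a solvent rests on single points at the gas-phase geometries and is set against the gas phase; 0.5 kcal/mol or less counts as about the same. The calculation gives this ring closure a barrier of 8.6 kcal/mol in the gas phase. For acetonitrile, the conductor-like model raises the barrier by 1.5 kcal/mol; SMD raises it by 1.3 kcal/mol. For toluene, the conductor-like model raises the barrier by 0.8 kcal/mol; SMD raises it by 0.6 kcal/mol. Acetonitrile leaves the barrier 0.7 kcal/mol above where toluene leaves it, both in the conductor-like model. By charge is meant the IAO charge. The labelled atoms are the three chain nitrogens N7, N3 and N9 and the two alkyne carbons C1 and C5: N9-C1 and N7-C5 form, N9-N3 drops to a single bond and C1-C5 drops to a double bond. At the transition state the labelled atoms bear 0.12 e less charge, signs aside, than at the reactant end of the path. Of every 100 steps computed alike whose labelled atoms bear over 0.10 e less charge, signs aside, at the transition state, acetonitrile in the conductor-like model lowers the barrier in 31, leaves it about the same in 37 and raises it in 32: this step is one of the 32 with the higher barrier; in SMD acetonitrile raises this step's barrier.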